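Here is the step on the board, `O=[C:9]1[CH:1]=[CH:8][C@@H:3]1F>>O=[C:9]=[CH:1]/[CH:8]=[CH:3]\F`, and the one bond that has to break is C9-C3. We make no bond between atoms that were apart, so the remaining work lies in the bonds that stay. C9-C1 rises to a double bond. C8-C3 rises to a double bond. C1-C8 drops to a single bond.

Now let us see what sits on these atoms. The reactant is a four-membered ring of carbons. C9 carries the carbonyl oxygen, C3 carries the fluorine and one hydrogen, and C1 and C8 carry one hydrogen each. The bond we have to break therefore joins the carbonyl carbon to the carbon that bears the fluorine. On the right of the arrow the ring is gone, and we have an open chain with the oxygen at one end and the fluorine at the other.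

The step drawn here, read from left to right, is an electrocyclic ring opening of a cyclobutenone to a vinylketene.

We need one convention on the board: bond orders are Wiberg bond orders in the IAO basis and charges are IAO charges, at B3LYP-D3(BJ)/def2-SVP. That leaves us with our questions. How long is C9-C3 at the top of the path? How far has it gone, and have the three neighbouring bonds kept pace with it? Does charge collect at either end of the breaking bond? How high is the climb, and where does the step end?

We begin with the distance. The optimised structures have a C9-C3 distance of 1.57 Å at the reactant end of the path and a C9-C3 distance of 2.11 Å at the transition state. The saddle point itself has a single imaginary frequency of 740i cm-1.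

Now we look at how far the breaking bond has gone. The calculation has a bond order of 0.41 for C9-C3 at the transition state, and C9-C3 stands at 58% of its change in bond order. Its three neighbours carry a bond order of 1.33 for C9-C1, a bond order of 1.32 for C8-C3 and a bond order of 1.44 for C1-C8.

Where does that put the saddle point between the two ends? This is a central transition state. Is there any pause along the way? Along the path the bonds change in one stage.

Next come the two ends of the breaking bond. We start from a charge of 0.36 e on C9 at the reactant end of the path and a charge of 0.13 e on C3. Then we arrive at a charge of 0.39 e on C9 at the transition state and a charge of 0.06 e on C3.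

Now for the climb. The setting, unless another is named: free energy (harmonic, 1 atm), M06-2X/def2-TZVP//B3LYP-D3(BJ)/def2-SVP, the gas phase, with a barrier measured from the minimum at the reactant end of the path. With the saddle point and the minima on both sides kept as optimised at B3LYP-D3(BJ)/def2-SVP, the barrier in free energy (harmonic, 1 atm) above the minimum at the reactant end of the path in the gas phase comes to 32.0 kcal/mol at B3LYP-D3(BJ)/def2-SVP, 31.3 kcal/mol at B3LYP-D3(BJ)/def2-TZVP, 35.7 kcal/mol at M06-2X/6-31G(d), 36.3 kcal/mol at ωB97X-D/def2-TZVP and 34.9 kcal/mol at M06-2X/def2-TZVP.

Does a surrounding medium change the climb? The barrier, counted from the reactant at its lowest located minimum, rises by 2.2 kcal/mol on the way from the gas phase into the SMD (solvation model based on density) continuum model of acetonitrile, at B3LYP-D3(BJ)/def2-SVP, in electronic energy.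

And where does the step end? The path closes with a -9.1 kcal/mol reaction energy between the minima at the two ends of the path, in free energy (harmonic, 1 atm) at M06-2X/def2-TZVP//B3LYP-D3(BJ)/def2-SVP in the gas phase.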